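Read the chain of `C/[N:5]=[N:1]/N/[CH:2]=[CH:8]\[NH2:3]` from left to right. A methyl group sits on N5, which is doubly bonded to N1. N1 is joined through an unlabelled nitrogen bearing one hydrogen to C2. C2 is doubly bonded to C8, and C8 carries the amino nitrogen N3 with the hydrogen H3. In `[H]/[N:3]=[CH:8]/[CH:2]1N[N:1]1[NH:5]C` a ring of three atoms has appeared, made of C2, N1 and that unlabelled nitrogen. The methyl-bearing N5 now hangs off the ring on N1 and holds the former H3, and N3 has become an imine nitrogen on C8.

Six bonds are involved. C2-N1 forms and N5-H3 forms, while N3-H3 breaks. N3-C8 rises to a double bond. C2-C8 drops to a single bond, and N1-N5 drops to a single bond. The six reacting atoms, N5, N1, C2, C8, N3 and H3, make up a ring at the transition state.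

What would one expect from the drawing alone? The forecaster pictured C2 attacking N1, with the amino lone pair expected to push through C8. It reasoned that the electron pair of the nitrogen-nitrogen double bond would go to N5, where H3 should then arrive. The forecaster judged that the small-ring product would cost energy and would give up the conjugation of the chain, so the transition state should be late. The forecaster thought the attack geometry awkward and the travel of the proton long, so it expected a high barrier. On sequence, the forecaster argued that charge would have to gather on N5 before it could pull H3 away from N3. The carbon-nitrogen bond was therefore expected to change ahead of the proton transfer, and the path was expected to run in two stages.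

Now the walk along the path, with two conventions to settle. On the bonds, the charges are IAO charges and the bond orders are of Wiberg's kind, in the IAO basis. On the energies, what follows is electronic energy at B3LYP-D3(BJ)/def2-SVP in the gas phase wherever nothing else is named, with each barrier counted from the minimum at the reactant end of the path.

The place to look in the middle of the path is H3 between its two nitrogens, with the gap from C2 to N1 beside it: 50% into the stretch of the path in which the bonds change, the electronic energy at B3LYP-D3(BJ)/def2-SVP in the gas phase stands at 33.4 kcal/mol above the minimum at the reactant end of the path; N5-H3 is 1.34 Å long (bond order 0.36), C2-N1 is 2.06 Å long (0.19), N3-H3 is 1.22 Å long (0.55).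

Where does the top of the hill lie? The calculation says that the transition state comes at 73% of the stretch of the path in which the bonds change. The climb to that point comes out as a 39.0 kcal/mol barrier in electronic energy above the minimum at the reactant end of the path at B3LYP-D3(BJ)/def2-SVP in the gas phase. A single-point energy on the same geometries gives a 38.8 kcal/mol barrier in electronic energy above the minimum at the reactant end of the path at ωB97M-V/def2-TZVP//B3LYP-D3(BJ)/def2-SVP in the gas phase. On the height: the blind forecast of 38.0 kcal/mol for the barrier in electronic energy above the minimum at the reactant end of the path at B3LYP-D3(BJ)/def2-SVP in the gas phase was 1.0 kcal/mol too low, which counts as a hit. On the position: the blind forecast that the transition state would be late holds: judged by how far the bond changes have come, the transition state is late.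

How do the three bonds stand relative to one another at the top? According to the calculation, at the transition state, C2-N1 is less advanced than N5-H3, and N3-H3 and N5-H3 are about equally far along at the transition state.

Beyond the top, the thing to watch is the closing of the small ring, with H3 now on the N5 side: 98% into the stretch of the path in which the bonds change, the electronic energy at B3LYP-D3(BJ)/def2-SVP in the gas phase stands at 37.1 kcal/mol above the minimum at the reactant end of the path; N5-H3 is 1.04 Å long (bond order 0.80), C2-N1 is 1.63 Å long (0.75), N3-H3 is 1.83 Å long (0.10).

On the sequence: the blind forecast that C2-N1 would change before N5-H3 along the path is one that the numbers lean against: they put N5-H3 ahead, though not by enough on every measure for a firm call. On the shape of the path: the forecast that the path would run in two stages does not hold: the path runs in one stage.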